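`CC(C)O/[CH:5]=[CH:1]\[CH2:7][O:9][C:2]#[N:8]>>CC(C)O[C@@H:5]([CH:1]=[CH2:7])[N:8]=[C:2]=[O:9]`

`Brc1ccc(/[CH:5]=[CH:1]\[CH2:7][O:9][C:2]#[N:8])cc1>>Brc1ccc([C@@H:5]([N:8]=[C:2]=[O:9])[CH:1]=[CH2:7])cc1`

Taken from left to right as drawn, the one reaction is a [3,3]-sigmatropic rearrangement of an allylic cyanate or thiocyanate to an isocyanate or isothiocyanate and so is the other.

The same chain of six labelled atoms stands on the left-hand side of the isopropoxy member and of the 4-bromophenyl member: C5 is double-bonded to C1, C1 is joined to the methylene carbon C7, C7 to O9, O9 to C2, and C2 is triple-bonded to N8, which makes O9, C2 and N8 a cyanate group. The right-hand side of each member holds an isocyanate group attached through N8 to C5, and C7 has become a terminal methylene carbon. The right-hand side has the bond N8-C5, which is absent on the left-hand side, and O9-C7 is gone. In the same reaction, C1-C5 drops to a single bond, C7-C1 rises to a double bond, C2-O9 rises to a double bond, and N8-C2 drops to a double bond. The one group that is changed stands on C5: in the isopropoxy member it is an isopropoxy group, bound through its oxygen, and in the 4-bromophenyl member a 4-bromophenyl group, bound through a ring carbon. On both sides this group sits directly on C5, an atom whose bonds change. The bromine stands on the ring position opposite the carbon bound to C5.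

One definition serves both members: right-hand side less left-hand side, taken between the reactant and the product, each at its lowest located minimum; the four numbers rest on the structures optimised in the gas phase; neither the kind of energy nor the level changes: each number is an electronic reaction energy at B3LYP-D3(BJ)/def2-SVP; a difference of 1.0 kcal/mol or less is too close to call; above that, the lower reaction energy is the more negative or less positive one. In the gas phase, -25.0 kcal/mol is computed as the reaction energy of the isopropoxy member, -27.6 kcal/mol as that of the 4-bromophenyl member; the difference comes to 2.6 kcal/mol, and the lower value belongs to the 4-bromophenyl member. The isopropoxy member's reaction energy in a conductor-like polarizable continuum model of acetonitrile amounts to -21.7 kcal/mol, the 4-bromophenyl member's to -24.7 kcal/mol, so that the 4-bromophenyl member lies 3.0 kcal/mol lower. Subtracting the isopropoxy member's reaction energy from the 4-bromophenyl member's gives the energy of a formal exchange: the 4-bromophenyl member's reaction forwards, the isopropoxy member's backwards. Between the gas phase and the conductor-like model of acetonitrile the shifts in reaction energy are +3.3 kcal/mol for the isopropoxy member, +2.9 kcal/mol for the 4-bromophenyl member; the difference reads -2.6 kcal/mol in the gas phase and -3.0 kcal/mol in the conductor-like model of acetonitrile and so changes by 0.4 kcal/mol. From 147 reactions of this class 205 pairs were formed and counted: the median shift of a reaction energy is 2.8 kcal/mol in size, the median change of a difference 0.5 kcal/mol; eight in ten differences change by 1.0 kcal/mol or less; a lower member can be named in the gas phase in 151 pairs: in the conductor-like model of acetonitrile the same member is lower in 136, the other in none, and the call is too close in 15; this pair was itself counted. If a further pair from the class is to be judged, the difference in the conductor-like model of acetonitrile can be put equal to the one in the gas phase, a rule that is off by 1.0 kcal/mol or less eight times out of ten; the lower member stays the lower in 136 of 151 pairs that can be ranked; the 0.5 kcal/mol of a difference compares with 2.8 kcal/mol for a reaction energy on its own: at least double; agreement between the two settings is counted; the accuracy of the continuum model is a separate matter. Carried over unchanged, this pair's difference would be off by 0.4 kcal/mol, within the 1.0 kcal/mol allowed; and the 4-bromophenyl member keeps the lower reaction energy from the gas phase to the conductor-like model of acetonitrile.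

How often such an estimate holds was counted on some computed cases of the class; for further cases it may hold less often.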